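`N#C[C@H:8]1C[NH:6]1`

Both reactants are aziridines: a three-membered ring of two carbons and one nitrogen. In each, the ring carbon C8 bears the hydrogen H8 and is bonded directly to the ring nitrogen N6, which carries a hydrogen of its own. The reaction of the cyano member is `N#C[C@H:8]1C[NH:6]1>>N#C[C-:8]1C[NH2+:6]1`, that of the aziridin-2-yl member `C1N[C@H]1[C@H:8]1C[NH:6]1>>C1N[C@H]1[C-:8]1C[NH2+:6]1`. Set beside the reactant, the product shows two changes: C8-H8 breaks, and N6-H8 forms. The drawn product has a formal negative charge on C8 and a formal positive charge on N6, within one molecule. The one thing that varies is the group on C8, an atom that gives up a bond. In `N#C[C@H:8]1C[NH:6]1` that group is a cyano group, attached through its carbon. In `C1N[C@H]1[C@H:8]1C[NH:6]1` it is a second aziridine ring, attached through one of its ring carbons. The nitrogen side, N6 with its hydrogen and the neighbouring methylene, is drawn alike in both.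

The forecaster reasoned that the barrier should depend on how well the negative charge arising on C8 is accommodated. It reasoned that the ammonium side would be the same in both members. The cyano group was expected to take up a lone pair on C8 by conjugation, spreading charge onto its terminal nitrogen. The forecaster thought that this would stabilise both the product and the transition state. The saturated ring, in the forecaster's view, could act only inductively and would leave the carbanion localised. The forecaster therefore expected the cyano member to have the lower barrier. It argued that the gap should be wide, since it pictured a late transition state and a strong conjugative effect.

A convention for the energies comes before any of them: unless something else is named, an energy here is an electronic energy at ωB97X-D3/def2-TZVP in the gas phase, and a barrier is counted from the reactant as the data set optimised it. The energies at ωB97X-D3/def2-TZVP are those of the data set of Grambow, Pattanaik and Green; the set checked for each saddle point that the motion of the imaginary mode fits the bonds that change and reports no path followed down from any of them; bond orders, charges and any energy named at B3LYP-D3(BJ)/def2-SVP are ours, on the data set's geometries. As to which member: the blind forecast that the cyano member would have the lower barrier holds: the barrier in electronic energy at ωB97X-D3/def2-TZVP in the gas phase (above the reactant as the data set optimised it) for the aziridin-2-yl member, 66.7 kcal/mol, is higher than that for the cyano member, 64.0 kcal/mol. From one member to the other, the barrier in electronic energy at ωB97X-D3/def2-TZVP in the gas phase (above the reactant as the data set optimised it) of the cyano member lies 2.7 kcal/mol below that of the aziridin-2-yl member. The blind forecast of 15.0 kcal/mol for the gap by which the cyano member would lie below the other, both barriers taken in electronic energy at ωB97X-D3/def2-TZVP in the gas phase (above the reactant as the data set optimised it), came out 12.3 kcal/mol too large.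

The two saddle points are next. A word on the measure used: the bond orders are of Wiberg's kind, in the IAO basis, at B3LYP-D3(BJ)/def2-SVP on the data set's geometries. The varied group stands on C8. The bond to ask about there is C8-H8, and then N6-H8. For these quantities the calculation finds that the two members are about the same in the mean share of their change in bond order that the two forming and breaking bonds have made, the share of its change in bond order that N6-H8 has made, the share of its change in bond order that C8-H8 has made and the synchronicity, all at the transition state. On the position of the saddle point between the two sides, the transition state is central in both members. What remains is the product side, where the drawn charges sit on C8 and N6: the reaction energy in electronic energy at ωB97X-D3/def2-TZVP in the gas phase (between the two sides as the data set optimised them) for the aziridin-2-yl member, 48.3 kcal/mol, is higher than that for the cyano member, 42.0 kcal/mol.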